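On seeing `COC(=O)Oc1ccc[c:7]([C:3](=O)[N:2]=[N+:4]=[N-:5])c1>>COC(=O)Oc1ccc[c:7]([N:2]=[C:3]=O)c1.[N:4]#[N:5]`, the forecaster thought of the loss of dinitrogen as the driving motion.

The step drawn here, read from left to right, is a Curtius rearrangement.

Reading the drawing, for later me: C7 is a ring carbon and carries the carbonyl carbon C3, C3 carries N2, and N2 carries the chain N4, N5. On the right of the arrow C7 is bonded to N2, and N4 with N5 has left as dinitrogen. So C7-N2 is the new bond, C7-C3 and N2-N4 are the two bonds that break, and C3-N2 rises to a double bond. A methyl carbonate group sits on the ring, meta to C7, and goes through the step unchanged.

The forecaster reasoned that an aryl ring would be a good migrating group, because its pi system could bridge C3 and N2. It reasoned that the oxygen on the ring could not donate into C7 from the meta position. The forecaster thought that a mild inductive withdrawal would remain, and that this would slightly reduce the migrating aptitude of the ring. It concluded that the barrier would sit a little above that of an unsubstituted ring, at a height expected for thermal acyl azide decomposition.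

For the geometry, the forecaster reasoned that the loss of dinitrogen would run somewhat ahead of the migration. N2-N4 should be stretched well beyond a normal single bond on its way to a separating dinitrogen. C7-C3 should be appreciably elongated and should remain unbroken, since the ring was expected to bridge carbon and nitrogen. The forecaster judged that the breaking would be partly advanced and that the new carbon-nitrogen bond would only be beginning. It concluded that the transition state would be central, roughly midway along the path.

Now the computed path. One convention for all that comes: energies are given in electronic energy at ωB97M-V/def2-TZVP//B3LYP-D3(BJ)/def2-SVP in the gas phase, unless something else is named, and a barrier is counted from the minimum at the reactant end of the path. The calculation finds a barrier in electronic energy above the minimum at the reactant end of the path at ωB97M-V/def2-TZVP//B3LYP-D3(BJ)/def2-SVP in the gas phase that comes to 32.0 kcal/mol. The blind forecast of 29.0 kcal/mol for the barrier in electronic energy above the minimum at the reactant end of the path at ωB97M-V/def2-TZVP//B3LYP-D3(BJ)/def2-SVP in the gas phase lies 3.0 kcal/mol under the calculated value. Across the whole step there is a reaction energy of -54.7 kcal/mol in electronic energy between the minima at the two ends of the path at ωB97M-V/def2-TZVP//B3LYP-D3(BJ)/def2-SVP in the gas phase.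

Next the geometry, bond by bond, beginning with the bond that ties the ring to the carbonyl carbon. The path opens with C7-C3 at 1.49 Å at the reactant end of the path and reaches the saddle point with C7-C3 at 1.56 Å at the transition state. The forecast of 1.85 Å for C7-C3 is 0.29 Å longer than the calculated value.

Then the bond that the leaving nitrogen pair has to give up. Here the path has N2-N4 at 1.24 Å at the reactant end of the path and N2-N4 at 1.76 Å at the transition state. The forecast of 1.60 Å for N2-N4 is 0.16 Å shorter than the calculated value.

Then the new bond on the ring carbon, where the path has C7-N2 at 2.12 Å and C7-N2 at 1.39 Å at the product end of the path.

A definition for the rest: charges are IAO charges and bond orders are Wiberg bond orders in the IAO basis, at B3LYP-D3(BJ)/def2-SVP. The optimised saddle point shows a bond order of 0.52 for N2-N4 at the transition state, a bond order of 0.80 for C7-C3 and a bond order of 0.18 for C7-N2. The two bonds that change only in order stand in the same structure with a bond order of 1.41 for C3-N2 and a bond order of 2.85 for N4-N5.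

Charges on the two atoms of the breaking nitrogen bond come next. The leaving side has N4 with a charge of 0.36 e at the reactant end of the path and N4 with a charge of 0.15 e at the transition state. The side that stays has N2 with a charge of -0.32 e at the reactant end of the path and N2 with a charge of -0.26 e at the transition state.

How far has each bond come? N2-N4 stands at 64% of its change in bond order. C7-C3 stands at 22% of its change in bond order, and C7-N2 stands at 16% of its change in bond order. At the transition state, N2-N4 is further along than C7-N2, and at the transition state, N2-N4 is further along than C7-C3. Along the path N2-N4 changes before C7-N2, and along the path N2-N4 changes before C7-C3. Along the path the bonds change in one stage. The three forming and breaking bonds have made 34% of their change in bond order on average at the transition state. The blind forecast that the transition state would be central does not hold: this is an early transition state.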